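How far does the barrier of this step differ from one level of theory to another?

Let us take it slowly, starting from the drawing: `CC[C:1](=[O:4])/[CH:8]=[C:2](/C)[O:6][C:5](=O)CC>>CC/[C:1]([O:4][C:5](=O)CC)=[CH:8]/[C:2](C)=[O:6]`. C1 carries an ethyl group and the carbonyl oxygen O4. C2 carries a methyl group and O6, and O6 carries the propanoyl group through its carbonyl carbon C5. Between C1 and C2 stands C8, with its one hydrogen. On the right of the arrow, the propanoyl group stands on O4, and O6 is the carbonyl oxygen of C2. So O4-C5 forms and O6-C5 breaks. C1-C8 rises to a double bond, C2-O6 rises to a double bond, O4-C1 drops to a single bond and C8-C2 drops to a single bond. The step drawn here, read from left to right, is a 1,5-shift of an acyl group between the two oxygens of an enol ester of a 1,3-dicarbonyl compound.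

Now to your question. The saddle point and the minima on both sides were optimised at B3LYP-D3(BJ)/def2-SVP in gas phase, and every other level is a single point on those geometries. How high does the saddle point stand at each level, and how far apart do the levels put it? A word on the energies: what follows is electronic energy at B3LYP-D3(BJ)/def2-SVP in the gas phase wherever nothing else is named, with each barrier counted from the reactant at its lowest located minimum.

Two other levels are on hand, and we take the shifts ahead of the barriers themselves. To begin with, from B3LYP-D3(BJ)/def2-SVP to B3LYP/6-31G(d)//B3LYP-D3(BJ)/def2-SVP the barrier, counted from the reactant at its lowest located minimum, moves by 0.5 kcal/mol, which counts as about the same; both barriers are in electronic energy in the gas phase. Now the other single point: from B3LYP-D3(BJ)/def2-SVP to ωB97X-D/6-311+G(d,p)//B3LYP-D3(BJ)/def2-SVP the barrier, counted from the reactant at its lowest located minimum, rises by 2.0 kcal/mol; both barriers are in electronic energy in the gas phase.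

With the shifts in place, we can turn to the height of the saddle point itself: the barrier in electronic energy above the reactant at its lowest located minimum in the gas phase, always with the saddle point and the minima on both sides as optimised at B3LYP-D3(BJ)/def2-SVP, comes to 13.2 kcal/mol at B3LYP-D3(BJ)/def2-SVP, 12.7 kcal/mol at B3LYP/6-31G(d) and 15.2 kcal/mol at ωB97X-D/6-311+G(d,p).

Now the two ends of the step. In the reactant the ketone carbon C1 bears the ethyl group, and in the product the ketone carbon C2 bears the methyl group. What does this exchange come to in energy? The calculation gives a reaction energy of 0.5 kcal/mol at B3LYP-D3(BJ)/def2-SVP in the gas phase, in electronic energy, between the reactant and the product, each at its lowest located minimum. Beside it stands a reaction energy of 0.8 kcal/mol at B3LYP/6-31G(d)//B3LYP-D3(BJ)/def2-SVP in the gas phase, in electronic energy, between the reactant and the product, each at its lowest located minimum. The third value is a reaction energy of 0.3 kcal/mol at ωB97X-D/6-311+G(d,p)//B3LYP-D3(BJ)/def2-SVP in the gas phase, in electronic energy, between the reactant and the product, each at its lowest located minimum.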